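`Br[C:2]([CH:4]=[CH2:9])=[CH2:1].CO/[CH:7]=[CH:8]/C=O`

Student: If I quote a barrier for this cycloaddition, how much does the number depend on the level at which it is evaluated?

Tutor: Start with the bonds. Two new bonds have to be made, C9-C7 and C1-C8, and nothing is broken outright. The diene `Br[C:2]([CH:4]=[CH2:9])=[CH2:1]` carries bromine on C2 and has its two methylene ends at C1 and C9. Its partner `CO/[CH:7]=[CH:8]/C=O` has a methoxy group on C7 and an aldehyde group on C8. In the same step C9-C4 drops to a single bond, C2-C1 drops to a single bond and C7-C8 drops to a single bond, while C4-C2 rises to a double bond. What comes out is the cyclohexene `CO[C@@H:7]1[CH2:9][CH:4]=[C:2](Br)[CH2:1][C@H:8]1C=O`, with bromine still on C2. At the saddle point the reacting atoms form a ring of six atoms, the diene is s-cis and the approach is endo.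

The saddle point and the minima on both sides were optimised at B3LYP-D3(BJ)/def2-SVP in the gas phase. The other levels are single points on those structures. Here is the convention for what comes next: unless something else is named, an energy here is an electronic energy at B3LYP-D3(BJ)/def2-SVP in the gas phase, and a barrier is counted from the separated molecules.

Now your question splits into several. What does leaving out the dispersion term and changing the basis set do to the barrier? What does changing the basis set alone do? What do two other levels do?

Take the shifts one level at a time. For the level that shares its name with the geometry's own but lacks the correction, set against B3LYP-D3(BJ)/def2-SVP, B3LYP/6-31G(d)//B3LYP-D3(BJ)/def2-SVP raises the barrier, counted from the separated molecules, by 10.0 kcal/mol, both in electronic energy in the gas phase. With the correction kept, set against B3LYP-D3(BJ)/def2-SVP, B3LYP-D3(BJ)/6-31G(d)//B3LYP-D3(BJ)/def2-SVP moves the barrier, counted from the separated molecules, by 0.4 kcal/mol, which counts as about the same, both in electronic energy in the gas phase. Going on through the names, set against B3LYP-D3(BJ)/def2-SVP, M06-2X/def2-TZVP//B3LYP-D3(BJ)/def2-SVP raises the barrier, counted from the separated molecules, by 5.9 kcal/mol, both in electronic energy in the gas phase. For the remaining level, set against B3LYP-D3(BJ)/def2-SVP, PBE0-D3(BJ)/def2-SVP//B3LYP-D3(BJ)/def2-SVP lowers the barrier, counted from the separated molecules, by 1.7 kcal/mol, both in electronic energy in the gas phase.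

How high, then, is each barrier itself? In the calculation, with the saddle point and the minima on both sides kept as optimised at B3LYP-D3(BJ)/def2-SVP, the barrier in electronic energy above the separated molecules in the gas phase comes to 16.8 kcal/mol at B3LYP-D3(BJ)/def2-SVP, 26.8 kcal/mol at B3LYP/6-31G(d), 16.4 kcal/mol at B3LYP-D3(BJ)/6-31G(d), 22.7 kcal/mol at M06-2X/def2-TZVP and 15.1 kcal/mol at PBE0-D3(BJ)/def2-SVP.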